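`CC(=O)[C:9]1=[CH:4][C@@H:5](C)[O:3][C:1](=O)[CH2:2]1`

Bonds to sort out: C2-C1 breaks and C5-O3 breaks, and one molecule becomes two. Along the remaining atoms the order shifts: C2-C9 rises to a double bond, C4-C5 rises to a double bond, O3-C1 rises to a double bond, and C9-C4 drops to a single bond.

Starting material, with labels: `CC(=O)[C:9]1=[CH:4][C@@H:5](C)[O:3][C:1](=O)[CH2:2]1`, plain `CC(=O)C1=C[C@@H](C)OC(=O)C1`. It's a cyclic ester. The ring runs C9, C4, C5, O3, C1, C2 and back to C9, six atoms in all. C1 is the ester carbonyl carbon, carrying its exocyclic oxygen, the ring oxygen O3 and the methylene carbon C2. C2 sits between C1 and C9. C9 and C4 are the two ends of the ring double bond. C9 carries an acetyl group, and C4 carries one hydrogen. C5 sits between C4 and O3, carries a methyl group and a hydrogen, and is the one stereocentre as drawn. Neither the acetyl group nor the methyl group has a bond on the list of changes.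

Products: `CC(=O)[C:9](/[CH:4]=[CH:5]\C)=[CH2:2]`, plain `C=C(/C=C\C)C(C)=O`, a diene that is also a ketone, and `O=C=O`, carbon dioxide. Of the six ring atoms, C2, C9, C4 and C5 make up the four-carbon chain of the diene, while C1 and O3 leave in the carbon dioxide, along with the old carbonyl oxygen. C2 is now the methylene end of the diene. The acetyl group stays on C9, an inner carbon of the diene, right next to that methylene end. The methyl group stays on C5, at the other terminus. It is drawn on the same side of the double bond at C5 as C9, and C5 is no longer a stereocentre.

For this reaction's class there is a card, counted over 55 reactions that we computed ourselves; as drawn, each is a retro-hetero-Diels-Alder loss of carbon dioxide from a 3,6-dihydro-2-pyranone to a diene, and each has a path that joins its two ends; all of them are computed here along the path that forms the new stereogenic double bond in the (Z) form, and start from a 3,6-dihydro-2-pyranone with groups at position 6 and on the double bond. The level is ωB97M-V/def2-TZVP//B3LYP-D3(BJ)/def2-SVP in the gas phase, the energies are electronic, and a barrier counts from the minimum at the reactant end of the path. On the card the middle eight tenths of the barriers run from 42.1 kcal/mol to 50.2 kcal/mol, around a median of 46.4 kcal/mol. With each member left out in turn, the median of the others misses its barrier by 2.9 kcal/mol on the mean and comes within two kcal/mol for 31% of them. For this reaction the estimate, the median of the other members, is 46.4 kcal/mol. Its calculated barrier is 49.7 kcal/mol. Among the card's barriers this one lies inside the span that holds eight of ten. The estimate missed by 3.3 kcal/mol, too low; that is about as large as the card's mean error of 2.9 kcal/mol. At the saddle point, C2-C1 measures 1.72 Å to 1.79 Å in eight of ten of the card's reactions, 1.76 Å by the card's estimate and 1.76 Å in the calculation; C5-O3 measures 2.19 Å to 2.29 Å in eight of ten of the card's reactions, 2.25 Å by the card's estimate and 2.26 Å in the calculation. As judged by how far its bonds have changed, the saddle point is central.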